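A: How high is the barrier for this motion?

B: Begin with the drawing.

`O([CH2:4][C@H:6]1[CH2:2][N:1]([CH2:7][CH2:3][O:5]1)C(c1c(C)n(c(C)c1)Cc1sccc1)=O)c1ccc(c(c1)F)C(C)=O`

A: Which atoms move?

B: The ring atoms C6-C2-N1-C7-C3-O5 move, with O5 across the ring from N1. The motion is a morpholine ring leaving its chair.

A: What supplied the geometries?

B: Both geometries and energies were taken from a neural network potential, OrbMol v2.

A: What hangs on C6?

B: C6 carries C4, and C4 leads through an ether oxygen to a benzene ring, with an acetyl group opposite that oxygen and a fluorine atom beside the acetyl group. In the chair, C4 on C6 is axial. The path starts from this chair, which need not be the lower one.

A: And on N1?

B: N1 carries a carbonyl group joined to a pyrrole ring, which bears two methyl groups and, on its nitrogen, a thienylmethyl group. From the chair the ring moves to a twist-boat.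

A: What did the blind forecast say?

B: The forecaster began with O5 and the amide nitrogen N1, reasoning that both made the ring cheaper to distort than an all-carbon ring, the oxygen having no hydrogens to eclipse and short bonds to carbon, and N1 being nearly planar with its lone pair shared with the carbonyl. It took that flattened nitrogen to carry the chair part of the way towards the transition region, and on those grounds it put the barrier a little below that of an ordinary ring. It then judged that the axial side chain on C6 cost only a little, facing a single small hydrogen across the ring, though it mistakenly credited the lack of an axial hydrogen on O5, when the facing atom without one is N1. Even so, it reckoned that the start sat somewhat above the equatorial chair and that leaving the chair released part of that strain, trimming both the barrier and the end energy. It supposed that the ether oxygen on C4 kept its gauche preference towards O5 in the twist form with minor loss. In its view the acyl group on N1 stayed planar and conjugated, with the pyrrole ring largely a spectator and folded contacts between the aryl ether and the thienylmethyl pyrrole causing only a minor shift. Altogether it placed the twist-boat clearly above the start.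

A: What did the calculation find?

B: Numbers mean gas-phase electronic energy, measured from the starting form. The ring makes a climb of 7.7 kcal/mol to the saddle point. The path began from a single starting conformer. The guess of 8.5 kcal/mol for the barrier ended up 0.8 kcal/mol too high.

A: Where does the path end?

B: The end lies 2.5 kcal/mol above the start. On end minus start the forecaster named 4.5 kcal/mol, which is 2.0 kcal/mol too high. The twist-boat then faces 5.2 kcal/mol for the reverse step.

A: What does the ring look like along the way?

B: The total pucker of the ring reads 0.55 Å at the top of the barrier, against 0.54 Å in the chair and 0.74 Å in the twist-boat. At the top of the barrier the total of the bond angles around N1 comes to 351°; it is about 355° in the chair and about 355° in the twist-boat.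

A: What stands behind these energies?

B: The potential mimics ωB97M-V in def2-TZVPD.

A: Does the path reach the other chair?

B: The step ends short of the other chair, which was not computed.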